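The step is drawn as `C[N+:9]([CH-:3][C:4](C1CC1)=[CH2:7])=[CH2:1]>>C[N:9]1[CH:3]=[C:4](C2CC2)[CH2:7][CH2:1]1`. The step drawn here, read from left to right, is a 1,5-electrocyclisation of a C-vinyl azomethine ylide. In the reactant, N9 carries a methyl group and a formal positive charge, and it is double-bonded to the methylene end C1. N9 is also bonded to C3, a carbon with one hydrogen and a formal negative charge. C3 is bonded to C4, which bears a cyclopropyl group and is double-bonded to a second methylene end, C7. The product is a neutral five-membered ring made up of N9, C3, C4, C7 and C1. The new bond on the product side is C1-C7, between the two methylene ends, and no bond is gone. N9-C1 and C4-C7 each drop to a single bond. C3-C4 rises to a double bond, the one double bond of the ring. Reaction energies are differences between the reactant and the product, each at its lowest located minimum; one set of geometries, optimised at B3LYP-D3(BJ)/def2-SVP, serves both levels; all energies are electronic energies in the gas phase. This step's reaction energy reads -40.0 kcal/mol at B3LYP-D3(BJ)/def2-SVP and -36.8 kcal/mol at B3LYP-D3(BJ)/def2-TZVP: a shift of +3.2 kcal/mol. Over 124 counted steps of this class, shifts run from +2.3 kcal/mol to +3.9 kcal/mol in eight cases of ten, with a median of +2.9 kcal/mol; among those counted, this step lies inside that span. For a further step of this class, the estimate of the reaction energy at B3LYP-D3(BJ)/def2-TZVP is the value at B3LYP-D3(BJ)/def2-SVP plus 2.9 kcal/mol, usually to within 1.0 kcal/mol (how far that span reaches from its median); such a margin covers the move from one level to the other and says nothing of the error left at the second. This step by the rule: -40.0 kcal/mol plus 2.9 kcal/mol comes to -37.1 kcal/mol; the value computed at B3LYP-D3(BJ)/def2-TZVP is -36.8 kcal/mol, 0.3 kcal/mol away, inside the margin.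

How often such an estimate holds was counted on some computed cases of the class; for further cases it may hold less often.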